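A: Read the groups off `c1(NC(N(C[CH:9]=[CH2:1])c2c(C(F)(F)F)cc(Br)c[c:6]2)=O)scc(-c2ccc(cc2)Cl)n1>>c1c(ccc(c1)Cl)-c1nc(sc1)NC(=O)N1c2[c:6]([CH2:1][CH:9]C1)cc(cc2C(F)(F)F)Br`. C6 is the aryl radical carbon, and its ring neighbour carries the urea nitrogen. That nitrogen also bears the allyl group, whose chain runs from a methylene to C9 and then to the terminal C1. The trifluoromethyl group stands on the other ring carbon beside the nitrogen-bearing carbon.

B: And the step itself?

A: In kind, the step is an attack of an aryl radical on an allyl group that makes a six-membered ring.

B: Which bonds change?

A: C1-C6 forms, and C1-C9 turns into a single bond. In the product the radical sits on C9.

B: What would one expect from the structures alone?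

A: The forecaster reasoned that aryl radicals were very reactive. It expected a strongly exothermic closure, with an early transition state and a long forming bond. It also argued that the short tether must bend the alkene over the ring, which would cost some energy. It expected a barrier above the very low values of unconstrained aryl radical additions.

B: How do the two bonds look at the saddle point?

A: The computation shows a C1-C6 distance of 2.33 Å at the saddle and C1-C9 at 1.34 Å at the saddle. The forecast of 2.30 Å for C1-C6 lay 0.03 Å too short. For the alkene bond, the reactant structure has C1-C9 at 1.32 Å at the start of the path.

B: And in the new ring?

A: The closed structure has a C1-C6 separation of 1.51 Å at the product end of the path and C1-C9 at 1.49 Å at the product end.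

B: How high is the climb?

A: Gas-phase electronic energy is meant, measured from the path's first minimum. Behind both energies and geometries stands the neural network potential OrbMol v2. The closure has a 6.8 kcal/mol barrier. The blind forecast of 8.0 kcal/mol for the barrier came out 1.2 kcal/mol too high. The path started from one starting conformer.

B: Where does the step stand in energy?

A: The closure comes with a -38.3 kcal/mol reaction energy, from the first minimum to the last. The potential stands in for ωB97M-V/def2-TZVPD.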